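Question: from the one branched acid `C[CH:1](C)CC(C)[C:5](=[O:2])[OH:6]`, which of two ring closures has which barrier, and what distinguishes their saddle points?

Read the reactant as drawn. C1 is a tertiary carbon: it carries two methyl groups, the hydrogen H1 and a methylene group. That methylene is bonded to a carbon bearing one methyl group, and this carbon is bonded to the carboxyl carbon C5. C5 carries the carbonyl oxygen O2 and the hydroxyl oxygen O6. Joining C1 to C5 therefore closes a four-membered carbon ring, and both channels do this.

Channel 2 is `CC(C[CH:1](C)C)[C:5](O)=[O:2]>>CC1C[C:1](C)(C)[C:5]1(O)[OH:2]`. C1-C5 forms, O2-H1 forms and C1-H1 breaks, while C5-O2 drops to a single bond. The product is one molecule, `CC1C[C:1](C)(C)[C:5]1(O)[OH:2]`, with two hydroxyl groups on C5. Channel 1 is `CC(C[CH:1](C)C)[C:5](=O)[OH:6]>>CC1C[C:1](C)(C)[C:5]1=O.[OH2:6]`. C1-C5 forms, O6-H1 forms, C1-H1 breaks and C5-O6 breaks. The products are the ring ketone `CC1CC(C)(C)C1=O` and water. In each channel the reacting atoms form a ring of four atoms at the transition state.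

From the structures alone, the forecaster reasoned that channel 2 asks for no heavy-atom bond to be severed. It reasoned that the carbonyl group could simply take up the hydrogen while the ring closes. The forecaster argued that channel 1 demands an additional cleavage of a carbon-oxygen single bond to a poor leaving group within the same event. The forecaster expected that channel 2 would have the lower barrier, and it expected a wide gap between the two.

Now the calculation. On conventions: what follows is electronic energy at B3LYP-D3/TZVP in the gas phase wherever nothing else is named, with each barrier counted from the reactant as the data set optimised it on its own. The energies are the RGD1 data set's own, at B3LYP-D3/TZVP; the set assigned each saddle point to its reaction with a trained classifier and reports no path followed from any of them at a DFT level; bond orders and charges are ours, at B3LYP-D3(BJ)/def2-SVP on the data set's geometries. On what a bond order means here: bond orders are Wiberg bond orders in the IAO basis, at B3LYP-D3(BJ)/def2-SVP on the data set's geometries.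

At the saddle point of channel 2 the calculation gives the following shares: C1-H1 stands at 76% of its change in bond order at the transition state of channel 2, C1-C5 stands at 44% of its change in bond order, and O2-H1 stands at 41% of its change in bond order. Between the breaking bond and the ring bond, at the transition state of channel 2, C1-H1 is further along than C1-C5. Between the two forming bonds, C1-C5 and O2-H1 are about equally far along at the transition state of channel 2.

At the saddle point of channel 1 the calculation gives these shares: C1-H1 stands at 66% of its change in bond order at the transition state of channel 1, C5-O6 stands at 64% of its change in bond order, and C1-C5 stands at 36% of its change in bond order. For the hydrogen's new partner, O6-H1 stands at 45% of its change in bond order. Here C1-H1 is further along than C1-C5 at the transition state of channel 1, and C5-O6 is further along than C1-C5 at the transition state of channel 1. On position, the calculation finds that the transition state is central in both channels.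

On which barrier stands where: the blind forecast that channel 2 would have the lower barrier does not hold: the barrier in electronic energy at B3LYP-D3/TZVP in the gas phase (above the reactant as the data set optimised it on its own) on channel 2, 93.1 kcal/mol, is higher than that on channel 1, 88.1 kcal/mol. The calculation finds that the barrier in electronic energy at B3LYP-D3/TZVP in the gas phase (above the reactant as the data set optimised it on its own) of channel 2 lies 5.0 kcal/mol above that of channel 1. By these numbers channel 1 is favoured over channel 2, of the channels that the data set holds from this reactant. On the size of the gap: the blind forecast of 15.0 kcal/mol for the gap by which channel 2 would lie below the other, both barriers taken in electronic energy at B3LYP-D3/TZVP in the gas phase (above the reactant as the data set optimised it on its own), came out 20.0 kcal/mol too large.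

The reaction energies come next: the calculation finds that the reaction energy in electronic energy at B3LYP-D3/TZVP in the gas phase (between the molecules of the two sides, each as the data set optimised it on its own) on channel 1, 34.8 kcal/mol, is higher than that on channel 2, 28.9 kcal/mol.

Set the two saddle points side by side. For the ring bond, the share of its change in bond order that C1-C5 has made at the transition state of channel 1, 36%, is smaller than that at the transition state of channel 2, 44%. For evenness among the changing bonds, the synchronicity at the transition state of channel 2, 0.79, is smaller than that at the transition state of channel 1, 0.85. For the bond to the hydrogen, the share of its change in bond order that C1-H1 has made at the transition state of channel 2, 76%, is larger than that at the transition state of channel 1, 66%. Does the share made by C1-H1 go along with the barrier in this pair?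

In this pair the lower barrier in electronic energy at B3LYP-D3/TZVP in the gas phase goes with the smaller share of its change in bond order that C1-H1 has made at the transition state.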